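Right, the drawing comes first. `COC(=O)[N:9]=[N+:5]=[N-:4].Fc1c(F)c(F)c([C:3]#[CH:8])c(F)c1F>>COC(=O)[n:9]1[n:5][n:4][c:3](-c2c(F)c(F)c(F)c(F)c2F)[cH:8]1` The ester group sits on N9: its carbonyl carbon is bonded straight to that nitrogen, and a methoxy group completes it. N5 is the middle nitrogen of the chain, with a formal plus charge. N4 is the terminal nitrogen, with a formal minus charge, and it carries no other group. On the other partner, C3 bears the pentafluorophenyl ring. C8 bears a hydrogen. The ring carbon joined to C3 has two neighbours, and each of them carries a fluorine. C8-C3 is drawn as a triple bond.

As drawn, from left to right, this step is a 1,3-dipolar cycloaddition of an azide to an alkyne.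

I count two new bonds. N9-C8 forms, and N4-C3 forms. Four atoms react, two on each partner. The product has a five-membered ring. Its atoms, going round, are N9, N5, N4, C3 and C8. The ester group stays on N9, the pentafluorophenyl ring stays on C3, and C8 keeps its hydrogen. I keep N5 in view as well: in the product it is bonded to N9 and N4 alone. That is my map, and I commit to it.

Before any height, I fix my terms. The level is B3LYP-D3(BJ)/def2-SVP in the gas phase, the energies are given in electronic energy and a barrier is counted from the complex of the two partners, unless something else is named. By bond order is meant the Wiberg bond order in the IAO basis, by charge the IAO charge.

Now I walk the path from the reactant end. I watch two pairs of atoms: N9 with C8, and N4 with C3. At 2% of the stretch of the path in which the bonds change, the electronic energy at B3LYP-D3(BJ)/def2-SVP in the gas phase is 17.8 kcal/mol above the complex of the two partners, with N9-C8 at 2.38 Å (bond order 0.08), N4-C3 at 2.67 Å (0.05).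

Where does the transition state lie? The transition state is reached at 33% of the stretch of the path in which the bonds change. How high is it? The step has a barrier that comes to 24.1 kcal/mol above the complex of the two partners, in electronic energy at B3LYP-D3(BJ)/def2-SVP in the gas phase. Beside it stands a barrier that comes to 27.4 kcal/mol above the complex of the two partners, in electronic energy at ωB97M-V/def2-TZVP//B3LYP-D3(BJ)/def2-SVP in the gas phase. How far have the bond changes come at that saddle point? Judged by how far the bond changes have come at the transition state, 23% on average (under 40% early, over 60% late), the transition state is early; the per cent of the stretch says where it lies on the way, which is another measure. The path has a single stage.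

I go on along the path. Again I look at N9 with C8 and N4 with C3, the pairs of my two new bonds. At 98% of the stretch of the path in which the bonds change, the electronic energy at B3LYP-D3(BJ)/def2-SVP in the gas phase is 37.2 kcal/mol below the complex of the two partners, with N9-C8 at 1.45 Å (bond order 1.14), N4-C3 at 1.47 Å (1.16). From the point at 98% of that stretch the energy has 19.5 kcal/mol yet to fall to the minimum at the product end of the path. The step has a reaction energy of -56.7 kcal/mol between the minima at the two ends of the path, in electronic energy at B3LYP-D3(BJ)/def2-SVP in the gas phase.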